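A trifluoromethyl group and a pyridine ring sit at the two ends of the reacting chain: `FC(F)(F)/[C:5](=[CH:8]/[C:7](c1ccccn1)=[O:1])[O:3][SiH3:9]>>FC(F)(F)[C:5](/[CH:8]=[C:7](/c1ccccn1)[O:1][SiH3:9])=[O:3]`. The step drawn here, read from left to right, is a 1,5-shift of a silyl group between the two oxygens of a silyl enol ether of a 1,3-dicarbonyl compound.

What does the reactant hold at each atom of that chain? The chain runs O3, C5, C8, C7, O1. C5 bears the trifluoromethyl group, holds O3 by a single bond and is double-bonded to C8. O3 bears the silyl group, whose silicon Si9 carries three hydrogens. C8 bears one hydrogen and is joined to C7 by a single bond. C7 is a carbonyl carbon: it has a double bond to O1 and bears the pyridine ring through the ring carbon next to the ring nitrogen. O1 bears nothing beyond C7.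

Which bonds change? One bond to silicon breaks and one forms: O3-Si9 breaks, and O1-Si9 forms. Along the chain, C5-O3 rises to a double bond and C8-C5 drops to a single bond. C7-C8 rises to a double bond and O1-C7 drops to a single bond. The trifluoromethyl group, the pyridine ring and the three hydrogens on Si9 take part in none of these changes.

What is new in the product? In `[O:3]=[C:5](/[CH:8]=[C:7](\[O:1][SiH3:9])c1ccccn1)C(F)(F)F`, C5 is a ketone carbon with O3 as its carbonyl oxygen, and it bears the trifluoromethyl group. C7 now bears O1, which carries the silyl group, and it keeps the pyridine ring.

Both barriers are electronic energies in the gas phase, counted from the reactant at its lowest located minimum, on geometries from B3LYP-D3(BJ)/def2-SVP. At B3LYP-D3(BJ)/def2-SVP this step's barrier is 6.6 kcal/mol, at ωB97M-V/def2-TZVP 7.2 kcal/mol: a move by +0.6 kcal/mol. The 96 steps of its class computed alike show +0.1 kcal/mol in the median for that change, eight of ten between -0.4 kcal/mol and +0.6 kcal/mol: this step lies at the upper edge of that span. The class's median move, +0.1 kcal/mol, is small: what counts on a next step of this class computed alike is the allowance: the barrier at B3LYP-D3(BJ)/def2-SVP with the median added came within 0.5 kcal/mol of the barrier at ωB97M-V/def2-TZVP in eight of ten or more of these steps. On this step itself 6.6 kcal/mol with the median added gives 6.7 kcal/mol, 0.5 kcal/mol from the 7.2 kcal/mol at ωB97M-V/def2-TZVP: within that allowance; without the median added the miss is 0.6 kcal/mol; this step is one of the 96 steps counted.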